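`CC(=O)[CH:4]=[N+:5]=[N-:3].c1coc(C[C:6]#[CH:8])n1>>CC(=O)[C@H:4]1[N:5]=[N:3][CH:8]=[C:6]1Cc1ncco1`

`CC[CH:4]=[N+:5]=[N-:3].c1coc(C[C:6]#[CH:8])n1>>CC[C@@H:4]1[N:5]=[N:3][CH:8]=[C:6]1Cc1ncco1`

The two reactions shown share their class: either one, taken from left to right as drawn, is a 1,3-dipolar cycloaddition of a diazo compound to an alkyne.

The one change between the two structures is the group on C4 of the diazo compound: an acetyl group in the acetyl member, an ethyl group in the ethyl member. On the left-hand side of each reaction stand two separate molecules: that diazo compound, with its chain C4, N5 and N3, and an alkyne partner common to both members. In the alkyne, C8 is the end carbon and carries a hydrogen; C6 is bonded through a methylene group to a five-membered ring with one oxygen and one nitrogen. On the right-hand side of each stands a single molecule with a new five-membered ring, running C4, N5, N3, C8, C6 and back to C4. For both members the new bonds are C4-C6 and N3-C8. No bond between two atoms is gone. C4-N5 drops to a single bond, and C6-C8 is a triple bond on the left-hand side and a double bond on the right-hand side. The formal plus and minus charges on N5 and N3 are absent on the right-hand side. The changed group sits directly on C4 on both sides: on the left on the diazo carbon, on the right on the ring carbon that holds the new bond C4-C6.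

Two reaction energies within 1.0 kcal/mol of each other are too close to call; otherwise the more negative one is named as the lower; a reaction energy is, for both members, the difference between the separate, relaxed molecules of the two sides, left-hand side subtracted from right-hand side; structures are not part of the comparison: reactants and products are the gas-phase ones in both media; the four reaction energies are electronic energies, computed at B3LYP-D3(BJ)/def2-SVP.

In the gas phase the reaction energy of the acetyl member is -51.7 kcal/mol and that of the ethyl member -59.4 kcal/mol: a difference of 7.7 kcal/mol, and the ethyl member lies lower.

The reaction energies in a conductor-like polarizable continuum model of acetonitrile are -49.2 kcal/mol (the acetyl member) and -60.1 kcal/mol (the ethyl member); the two differ by 10.9 kcal/mol, with the ethyl member the lower.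

The difference, the ethyl member's reaction energy less the acetyl member's, is itself a reaction energy: that of a formal exchange, the ethyl member's reaction run forwards and the acetyl member's run backwards.

On going from the gas phase to the conductor-like model of acetonitrile the reaction energy of the acetyl member shifts by +2.5 kcal/mol, the one of the ethyl member by -0.7 kcal/mol; with its sign, the difference is -7.7 kcal/mol before and -10.9 kcal/mol after the change, 3.2 kcal/mol apart.

Within the class (329 counted pairs from 315 reactions), one reaction energy shifts by 1.0 kcal/mol and a pair's difference by 0.6 kcal/mol (median sizes); in eight pairs out of ten the difference changes by 1.6 kcal/mol at most; a lower member can be named in the gas phase in 261 pairs: in the conductor-like model of acetonitrile the same member is lower in 227, the other in none, and the call is too close in 34; that count includes this pair.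

If the pair is a new one of this class, carry the difference in the gas phase over unchanged; eight times out of ten the difference in the conductor-like model of acetonitrile lies within 1.6 kcal/mol of that; in 227 of the 261 ranked pairs the lower member stays the same; single reaction energies are shifted more, but less than twice as much: 1.0 kcal/mol against 0.6 kcal/mol in the median; what is measured is the change of medium, not the error of the continuum model.

This pair's own difference changes by 3.2 kcal/mol between the two settings, outside the rule's 1.6 kcal/mol; and the ethyl member keeps the lower reaction energy from the gas phase to the conductor-like model of acetonitrile.

How often such an estimate holds was counted on some computed cases of the class; for further cases it may hold less often.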